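The forecaster thought of one thing on seeing the structures: who hands what to whom. The reaction as drawn is `C[CH2:6][OH:8].c1cncc(C[CH:7]=[O:3])c1>>C[CH:6]=[O:8].c1cncc(C[CH2:7][OH:3])c1`. As drawn, from left to right, this step is an uncatalysed transfer of two hydrogens from an alcohol to a carbonyl group. Partner A is `C[CH2:6][OH:8]`, which bears H6, H8, C6 and O8, and partner B is `[O:3]=[CH:7]Cc1cccnc1`, which bears O3 and C7.

Which atoms are involved? In partner A, H6 sits on C6 and H8 sits on O8, and C6 also carries a methyl group. In partner B, C7 and O3 make up the carbonyl group, and C7 carries a methylene group that leads to a pyridine ring. Two bonds form, H6-C7 and H8-O3, and two break, H6-C6 and O8-H8. C6-O8 rises to a double bond, and C7-O3 drops to a single bond.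

Where on the path should the transition state lie? The forecaster reasoned that trading one alcohol and one aldehyde for another of each should leave the energy close to level. It judged that neither the pyridylmethyl group nor the methyl group should tip the balance. The transition state should therefore be central, with H6 shared between C6 and C7.

How long should the two distances to H6 be? The forecaster pictured H6 in flight between the two carbons, with H6-C6 and H6-C7 both clearly stretched. It argued that the transfer between the carbons should trail the easier shift between the oxygens. It reasoned that H6-C7 should be the longer of the pair.

What should all this cost? The forecaster argued that a strong carbon-hydrogen bond would have to break with no Lewis acid to polarize the carbonyl group. It reasoned that keeping two hydrogens in flight at once should add to the cost. The forecaster concluded with a figure for the barrier above the complex of the two partners.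

Is there one event here, or several? The computed saddle point has a single imaginary frequency of 1492i cm-1, and the path has a single stage. On the carbon side, of the stretching of the four forming and breaking bonds in the imaginary mode, H6-C6 makes up 22%, and of the stretching of the four forming and breaking bonds in the imaginary mode, H6-C7 makes up 20%. On the oxygen side, of the stretching of the four forming and breaking bonds in the imaginary mode, O8-H8 makes up 27%, and of the stretching of the four forming and breaking bonds in the imaginary mode, H8-O3 makes up 30%.

Where does H6 stand at the top of the path? The path opens with H6-C6 at 1.11 Å at the reactant end of the path, and next comes H6-C6 at 1.36 Å at the transition state. The forecast of 1.35 Å for H6-C6 came out 0.01 Å too short, which counts as a hit.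

And on the receiving carbon? The path ends with H6-C7 at 1.11 Å at the product end of the path, and the structure that matters here has H6-C7 at 1.33 Å at the transition state. The forecast of 1.40 Å for H6-C7 came out 0.07 Å too long, which counts as a hit. For H8, the computed structure has O8-H8 at 1.16 Å and H8-O3 at 1.22 Å.

How far has each bond come? For this question, the charges are IAO charges and the bond orders are of Wiberg's kind, in the IAO basis, at B3LYP-D3(BJ)/def2-SVP. The carbon side has H6-C6 with a bond order of 0.45 at the transition state and H6-C7 with a bond order of 0.48. The oxygen side has O8-H8 with a bond order of 0.47 and H8-O3 with a bond order of 0.40. By these bond orders, the guess that the transfer between the carbons would trail the shift between the oxygens does not hold. The two carbon-oxygen bonds appear as C6-O8 with a bond order of 1.30 and C7-O3 with a bond order of 1.32. At the transition state, H6-C6 and H6-C7 are about equally far along, and H8-O3 and O8-H8 are about equally far along at the transition state. The four forming and breaking bonds have made 49% of their change in bond order on average at the transition state, and the structure has a synchronicity of 0.97 at the transition state. The blind forecast that the transition state would be central holds: the saddle point is central.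

What, then, does the exchange cost? For this last question, energies are given in electronic energy with zero-point energy at PBE0-D3(BJ)/def2-TZVP//B3LYP-D3(BJ)/def2-SVP in the gas phase and a barrier is counted from the complex of the two partners, unless something else is named. On the price of reshaping the two molecules, the electronic distortion energy of partner B at B3LYP-D3(BJ)/def2-SVP in the gas phase, 16.0 kcal/mol, is smaller than that of partner A, 44.4 kcal/mol. Next to that price stands an electronic interaction energy of -43.2 kcal/mol between the two distorted partners at the transition state at B3LYP-D3(BJ)/def2-SVP in the gas phase. Between the two ends of the path lies a reaction energy of -4.2 kcal/mol in electronic energy with zero-point energy between the minima at the two ends of the path at PBE0-D3(BJ)/def2-TZVP//B3LYP-D3(BJ)/def2-SVP in the gas phase. The climb itself comes out as a 22.0 kcal/mol barrier in electronic energy with zero-point energy above the complex of the two partners at PBE0-D3(BJ)/def2-TZVP//B3LYP-D3(BJ)/def2-SVP in the gas phase. The blind forecast of 38.0 kcal/mol for the barrier in electronic energy with zero-point energy above the complex of the two partners at PBE0-D3(BJ)/def2-TZVP//B3LYP-D3(BJ)/def2-SVP in the gas phase came out 16.0 kcal/mol too high. For steps of this kind the more reliable ωB97M-V/def2-TZVP puts the barrier about 7 kcal/mol higher than PBE0-D3(BJ)/def2-TZVP does.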